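Exam question: follow the reaction `CCC/[CH:3]=[S+:5]/[O-:7].C[C:1]#[C:6]Br>>CCC[C@@H:3]1[S:5][O:7][C:6](Br)=[C:1]1C` along its path and say where the transition state lies and how high the barrier stands.

As drawn, from left to right, this step is a 1,3-dipolar cycloaddition of a sulfine (a thiocarbonyl oxide) to an alkyne.

The reactant end holds two molecules. In the sulfine `CCC/[CH:3]=[S+:5]/[O-:7]`, C3 carries a propyl chain and one hydrogen and is joined by a double bond to S5. S5 bears the formal positive charge and is joined by a single bond to O7, which bears the formal negative charge. In the alkyne `C[C:1]#[C:6]Br`, C1 and C6 share a triple bond; C1 carries a methyl group and C6 carries the bromine atom. Neither molecule contains a ring.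

The product `CCC[C@@H:3]1[S:5][O:7][C:6](Br)=[C:1]1C` does contain one: a ring of five atoms, running C3, S5, O7, C6, C1 and back to C3. Two bonds form to close it. C3-C1 joins the carbon end of the sulfine to the methyl-bearing carbon of the alkyne, and O7-C6 joins the oxygen end to the bromine-bearing carbon. In the drawing, C3-S5 drops to a single bond, and C1-C6 is a double bond in the ring, with the methyl group and the bromine atom in place. C3 now carries a hydrogen, the propyl chain, S5 and C1, and it is a stereocentre. The formal charges on S5 and O7 are gone from the drawing.

Two conventions apply from here on. The bond orders are of Wiberg's kind, in the IAO basis. The level is B3LYP-D3(BJ)/def2-SVP in the gas phase and the energies are given in electronic energy, unless something else is named; a barrier is counted from the complex of the two partners.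

Take the atom pairs that must become bonded, C3 with C1 and O7 with C6. In the calculation, at 1% of the stretch of the path in which the bonds change the electronic energy at B3LYP-D3(BJ)/def2-SVP in the gas phase is 9.4 kcal/mol above the complex of the two partners, with C3-C1 at 2.70 Å (bond order 0.05), O7-C6 at 2.56 Å (0.06).

Where on this stretch does the transition state lie? The transition state comes at 39% of the stretch of the path in which the bonds change. Judged by how far the bond changes have come, the transition state is early.

How high does the saddle point stand? The computed step has a barrier of 18.3 kcal/mol in electronic energy above the complex of the two partners at B3LYP-D3(BJ)/def2-SVP in the gas phase. Beside it stands a barrier of 26.0 kcal/mol in electronic energy above the complex of the two partners at ωB97M-V/def2-TZVP//B3LYP-D3(BJ)/def2-SVP in the gas phase. Along the path the bonds change in one stage.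

Now return to C3 with C1 and O7 with C6, the pairs of the new ring. The calculation shows that at 97% of the stretch of the path in which the bonds change the electronic energy at B3LYP-D3(BJ)/def2-SVP in the gas phase is 36.0 kcal/mol below the complex of the two partners, with C3-C1 at 1.68 Å (bond order 0.92), O7-C6 at 1.42 Å (1.01). At 97% of that stretch the path is not yet at its end: the energy there lies 26.0 kcal/mol above the minimum at the product end of the path. The step has a reaction energy in electronic energy between the minima at the two ends of the path at B3LYP-D3(BJ)/def2-SVP in the gas phase that comes to -62.0 kcal/mol. The def2-SVP basis is too small for the bonds of oxidised sulfur. On the same geometries the more reliable ωB97M-V/def2-TZVP gives this step a reaction energy of -52.5 kcal/mol.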